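How far along its path does the saddle point of this step lie, and where does that place the step among the others of its class? Read from the drawing, `O=[S:9]1(=O)[CH2:3][CH:5]=[CH:2][C@@H:4]1C1CC1>>O=[S:9]=O.C1CC1/[CH:4]=[CH:2]/[CH:5]=[CH2:3]`, the groups at the reacting atoms are these: C4 carries a cyclopropyl group and one hydrogen, C3 is a methylene carbon with two hydrogens and no further substituent, and S9 carries two oxygen atoms, each drawn with a double bond. C5 and C2 carry one hydrogen each and stand next to C3 and C4 respectively. As drawn, from left to right, this step is a cheletropic loss of sulfur dioxide from a 3-sulfolene to a diene.

The reactant `O=[S:9]1(=O)[CH2:3][CH:5]=[CH:2][C@@H:4]1C1CC1` is a five-membered ring of one sulfur and four carbon atoms, running S9, C3, C5, C2, C4 and back to S9. Its one carbon-carbon double bond is C5-C2, in the middle of the carbon chain, and S9 is bonded to both ends of that chain. C4 is the one stereocentre of the reactant, drawn with a defined configuration, and C3 has none.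

Two bonds break, C3-S9 and C4-S9. Both belong to S9, so the ring opens and the sulfur atom departs with its two oxygen atoms as `O=S=O`. The three bonds of the carbon chain change as well. C3-C5 rises to a double bond. C2-C4 rises to a double bond. C5-C2 drops to a single bond.

What remains is the diene `[CH2:3]=[CH:5]/[CH:2]=[CH:4]/C1CC1`, whose chain keeps the sequence C3, C5, C2, C4 that it had in the ring. C3 is now a terminal methylene end, and C4 is a doubly bonded carbon that still carries the cyclopropyl group, drawn trans to C5 across the C2-C4 double bond. The three-membered ring of that group stands outside the list of bonds that change, and no hydrogen moves from one atom to another. These five bond changes, at C2, C3, C4, C5 and S9, are what the path from the saddle point down to both ends connects.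

A bond's progress is the share made of its change in Wiberg bond order from end to end of the path; the energies, electronic, in the gas phase, at B3LYP-D3(BJ)/def2-SVP, count from the minimum at the reactant end of the path. This step's barrier is 17.2 kcal/mol and its reaction energy -1.2 kcal/mol. At the saddle point C3-S9 measures 2.20 Å (bond order 0.41) and C4-S9 measures 2.40 Å (bond order 0.30). The 408 steps of its class, computed alike, have a median of 54% for how far the two breaking bonds have come at the saddle point, and eight of ten lie between 50% and 58%; here it is 53% on the mean: this step lies inside that span. Halved at the median of their reaction energies, +1.1 kcal/mol, these steps show a median of 54% at the saddle points of the half with the lower reaction energies and of 55% in the other half: within a point of each other: in this class the two halves do not part; this step is of the half with the lower reaction energies. Over 87 classes computed alike the classes' saddle points lie at a median of 27% in the most downhill third of the classes, by their median reaction energies (-107.9 kcal/mol to -31.5 kcal/mol), of 39% in the middle third and of 51% in the third at the uphill end (-9.5 kcal/mol to +39.7 kcal/mol); this step's class, at +1.1 kcal/mol, stands in the last third; for related steps textbooks know this direction, the more downhill the earlier the saddle point, as the Hammond postulate. Within 4 points of the median of this step's class: there lie eight of ten or more of its steps, and so much a next step of the class has to allow for. B3LYP-D3(BJ)/def2-SVP puts this step's barrier too low: on the same geometries ωB97M-V/def2-TZVP gives 30.5 kcal/mol. For steps of this kind ωB97M-V/def2-TZVP puts the reaction energy about 13 kcal/mol higher than B3LYP-D3(BJ)/def2-SVP does, which would make it about +12 kcal/mol for this step. In electronic energy the step is therefore uphill, not downhill. At ωB97M-V/def2-TZVP the median reaction energy for this step's class would be about +14 kcal/mol in place of +1.1 kcal/mol.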